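Start with what stays the same on both sides of this step: the metal keeps its pincer frame, and the organic partner keeps its nitrogen ring fused to a dibromobenzene, along with the bromophenyl group on the ring carbon beside that nitrogen.

Here is the step: `Brc1ccc([C@H]2C[C:4](=[O:6])c3cc(Br)cc(Br)c3N2)cc1.[MnH:5]<-1<-2(<-[C-]#[O+])(<-[C-]#[O+])<-[P:7](C(C)C)(C(C)C)CC[NH:3]1CC[P:2]2(C(C)C)C(C)C>>[Mn+:5]<-1<-2(<-[P:7](C(C)C)(C(C)C)CC[NH:3]2CC[P:2]1(C(C)C)C(C)C)(<-[C-]#[O+])<-[C-]#[O+].Brc1ccc([C@H]2C[C@H:4]([O-:6])c3cc(Br)cc(Br)c3N2)cc1`

In the drawing an arrow marks a bond for which the ligand gives both electrons. A neural network potential named OrbMol v2 supplied structures and energies.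

What sits on the metal? The ligands on Mn5 at the start include two carbon monoxide ligands and an amine pincer with two diisopropylphosphino arms. H5 sits on Mn5, H3 sits on N3 of the pincer, and O6 sits on C4 in the ring ketone. Which atoms move? As the drawing has it, C4-H5 forms, and Mn5-H5 breaks. The step is a hydride transfer from manganese to a carbonyl carbon, which gives an ion pair. On the right of the drawing, the charges sit on Mn5 and O6, and C4 carries a drawn stereocentre.

The drawing leaves several things open, and you can put them as questions. Do the partners start apart? At the start the two drawn molecules form a single complex. Which spin state do you work with? The complex was computed as a singlet at all three points. What can you say of the shape at the two ends? No bond lengths are given for the start and the end, as too few were checked.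

Now watch H5 on its way across. C4-H5 is 1.62 Å at the transition state, and at the transition state Mn5-H5 comes to 1.74 Å. What path does it take between the metal and the carbon? The angle Mn5-H5-C4 measures 144° at the saddle. What is happening at the oxygen? O6-C4 stands at 1.25 Å at the saddle, and O6···H3 comes to 1.88 Å in the transition state. Is H3 still on the pincer nitrogen? N3-H3 comes to 1.03 Å at the saddle. How does the pincer hold the metal? At the transition state Mn5-N3 comes to 2.14 Å, and at the saddle point Mn5-P2 reads 2.28 Å. Mn5-P7 reads 2.32 Å in the transition state.

Does the metal let go of H5 in the second minimum? Though it is not drawn, at the end H5 is still held by Mn5 as well. Do the partners drift apart there? At the end H3 is still on N3 and holds O6, and the two ions lie together as a pair.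

Now to the energies. OrbMol v2 aims to copy ωB97M-V/def2-TZVPD; a small network trained at this level on similar steps corrected its electronic energies. Zero-point energy is not part of the electronic energies, while a hydrogen moves in this step. Gas-phase electronic energy is meant, measured from the starting minimum. What does the step cost you? It asks for a climb of 11.5 kcal/mol to the saddle point. One arrangement and conformer of the partners was followed, and a lower one is not ruled out. Where does it finish? The end lies 6.9 kcal/mol above the start. And what does the ion pair face from there? You find a barrier that comes to 4.6 kcal/mol for the way back.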